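Two carbonyl groups stand side by side in `O=[C:8]1NC[C:2]1=O`, and a methyl group stands on one end of the carbon-carbon double bond of `C[CH:5]=[CH2:4]`. The step as drawn is `C[CH:5]=[CH2:4].O=[C:8]1NC[C:2]1=O>>C[CH:5]1[C:8](=O)NC[C:2](=O)[CH2:4]1`. Steps of two public data sets, computed anew, with the same pattern of forming, breaking and order-changing bonds between the same elements make up its class. The alkene is propene: C5 bears the methyl group and one hydrogen, and C4 is its terminal methylene end with two hydrogens. The second molecule is a four-membered ring of C8, a nitrogen, a methylene carbon and C2. C8 is the carbonyl carbon of an amide: it is bonded to its oxygen, to C2 and to the ring nitrogen, which carries a hydrogen. C2 is the carbonyl carbon of a ketone: it is bonded to its oxygen, to C8 and to the ring methylene carbon, which in turn is bonded to the nitrogen. C8-C2 is the single bond that joins the two carbonyl carbons. Both carbon-oxygen double bonds and the nitrogen stay as drawn on both sides of the arrow. Two bonds form and one breaks. C8-C2 breaks. C5-C8 forms, joining the methyl-bearing alkene carbon to the amide carbonyl carbon, and C4-C2 forms, joining the methylene end to the ketone carbonyl carbon. C5-C4 drops to a single bond. At the saddle point the reacting atoms C5, C4, C2 and C8 form a ring of four atoms. The product, `C[CH:5]1[C:8](=O)NC[C:2](=O)[CH2:4]1`, holds a six-membered ring with C5 and C4 set between C8 and C2: C5 now bears the methyl group, one hydrogen and the amide carbonyl carbon, and C4 is a ring methylene carbon bonded to the ketone carbonyl carbon. Barriers from the separated molecules, in electronic energy, in the gas phase, on geometries optimised at B3LYP-D3(BJ)/def2-SVP. This step's barrier is 41.0 kcal/mol at M06-2X/def2-TZVP and 42.2 kcal/mol at ωB97M-V/def2-TZVP: it moves by +1.2 kcal/mol. The class's own record, 189 steps computed alike: a median move of +0.1 kcal/mol, eight of ten from -1.0 kcal/mol to +1.5 kcal/mol: this step lies inside that span. A small median move, +0.1 kcal/mol: what counts on a next step of this class computed alike is the allowance, 1.4 kcal/mol around the barrier at M06-2X/def2-TZVP with the median added: it held in eight of ten or more of these steps. For this step the sum is 41.1 kcal/mol and the barrier at ωB97M-V/def2-TZVP 42.2 kcal/mol: 1.1 kcal/mol apart, within the allowance; with nothing added the two barriers lie 1.2 kcal/mol apart; this step is one of the 189 steps counted.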